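`C[C:2](=O)[N:7]=[C:6]=[O:3]`

I start with the ring. Four atoms carry every change here: C2, N7, C6 and O3. At the saddle point these reacting atoms form a ring of four atoms. I want to see how that comes about, so I read the structures.

The reactant is `C[C:2](=O)[N:7]=[C:6]=[O:3]`. C2 is the acyl carbon. It holds a methyl group, a doubly bonded oxygen, and N7. N7 is doubly bonded to C6, and C6 is doubly bonded to O3. O3 is the terminal atom of that chain.

The product is `C[C:2](=O)[O:3][C:6]#[N:7]`. Now C2 holds O3 in place of N7. The acyl group has moved from one end of the three-atom chain to the other end. I commit to the bond list. C2-O3 forms. C2-N7 breaks. That is one bond made and one bond lost. As drawn, N7-C6 goes from double to triple, and C6-O3 drops to a single bond. N7 ends as the terminal atom of a cyano group.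

So C2 has to reach across the chain. It lets go of N7 and takes hold of O3, with C6 between the two. That closes the loop C2, N7, C6, O3 at the saddle point.

Now the questions. How high is the barrier for this shift? How does the product end stand against the reactant end? And how does each number depend on the level that is named beside it?

I need a convention. Here it is: what follows is electronic energy at B3LYP-D3(BJ)/def2-SVP in the gas phase wherever nothing else is named, with each barrier counted from the minimum at the reactant end of the path.

At the geometry's own level I read a 65.8 kcal/mol barrier in electronic energy above the minimum at the reactant end of the path at B3LYP-D3(BJ)/def2-SVP in the gas phase. For the two ends of the path the calculation finds a reaction energy of 30.7 kcal/mol in electronic energy between the minima at the two ends of the path at B3LYP-D3(BJ)/def2-SVP in the gas phase.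

The saddle point and both minima stay as they were optimised. Every other level is a single point on those structures. I take the levels one by one.

The nearest in name comes next, with a 66.8 kcal/mol barrier in electronic energy above the minimum at the reactant end of the path at B3LYP/def2-SVP//B3LYP-D3(BJ)/def2-SVP in the gas phase. As for the shift, set against B3LYP-D3(BJ)/def2-SVP, B3LYP/def2-SVP//B3LYP-D3(BJ)/def2-SVP raises the barrier, counted from the minimum at the reactant end of the path, by 1.1 kcal/mol, both in electronic energy in the gas phase. Its two ends show a reaction energy of 31.1 kcal/mol in electronic energy between the minima at the two ends of the path at B3LYP/def2-SVP//B3LYP-D3(BJ)/def2-SVP in the gas phase.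

Then a level with another basis set. It has a 60.1 kcal/mol barrier in electronic energy above the minimum at the reactant end of the path at M06-2X/def2-TZVP//B3LYP-D3(BJ)/def2-SVP in the gas phase. Set against B3LYP-D3(BJ)/def2-SVP, M06-2X/def2-TZVP//B3LYP-D3(BJ)/def2-SVP lowers the barrier, counted from the minimum at the reactant end of the path, by 5.7 kcal/mol, both in electronic energy in the gas phase. For product against reactant it returns a reaction energy of 24.7 kcal/mol in electronic energy between the minima at the two ends of the path at M06-2X/def2-TZVP//B3LYP-D3(BJ)/def2-SVP in the gas phase.

One level remains. I note a 59.3 kcal/mol barrier in electronic energy above the minimum at the reactant end of the path at ωB97M-V/def2-TZVP//B3LYP-D3(BJ)/def2-SVP in the gas phase. The ends of the path come with a reaction energy of 26.4 kcal/mol in electronic energy between the minima at the two ends of the path at ωB97M-V/def2-TZVP//B3LYP-D3(BJ)/def2-SVP in the gas phase. Set against B3LYP-D3(BJ)/def2-SVP, ωB97M-V/def2-TZVP//B3LYP-D3(BJ)/def2-SVP lowers the barrier, counted from the minimum at the reactant end of the path, by 6.5 kcal/mol, both in electronic energy in the gas phase.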